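A: The bonds to read off `C1[C@@H]2C[C@H](NC3=NC(=O)[C@](S3)(C)[C@@H](C)CO)[C@H]1C[C@@H]2[OH:7].C(C)(C)[C:9](=O)[n+:1]1ccc(N2CCCC2)cc1.C(C)([C:6]([O-:5])=O)C>>[C@@H](C)([C@]1(C)SC(N[C@@H]2[C@@H]3C[C@H](C2)[C@H](C3)[O:7][C:9](C(C)C)=O)=NC1=O)CO.[OH:5][C:6](=O)C(C)C.C1CN(CC1)c1cc[n:1]cc1` are these: O7-C9 and H7-O5 form, C9-N1 and O7-H7 break.

B: What sits on those atoms?

A: C9 is the carbonyl carbon of the isobutyryl group. It is bonded to an isopropyl group and to N1, the ring nitrogen of the isobutyryl pyrrolidinopyridinium, and N1 bears the formal positive charge. The pyrrolidine ring stands on the ring carbon opposite N1. O7 is a hydroxyl oxygen on the bridged bicyclic ring system of the substrate, and H7 is its hydrogen. O5 bears the formal negative charge of the isobutyrate and is bonded to C6.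

B: The substrate has a second hydroxyl group, on its side chain. What becomes of it?

A: In the product that group stands as drawn in the substrate, and the isobutyryl group sits on O7. In the products the former H7 is bonded to O5, and N1 is no longer bonded to C9.

A: In kind, the step is an acyl transfer from an acyl pyridinium ion to an alcohol, with a carboxylate taking the proton.

B: Then the transition state. How long are O7-C9, H7-O5, C9-N1 and O7-H7 there, and where does H7 stand between O7 and O5?

A: The saddle point has O7-C9 at 1.95 Å and H7-O5 at 1.15 Å and C9-N1 at 1.54 Å and O7-H7 at 1.27 Å in the transition state.

B: And the breaking bonds in the reactants?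

A: The optimised structure has a C9-N1 separation of 1.48 Å at the path's start and O7-H7 at 1.00 Å in the path's first minimum.

B: The forming bonds in the products?

A: The calculation places O7-C9 at 1.36 Å at the end of the path and H7-O5 at 0.98 Å at the product end.

B: What about the bonding at the transition state?

A: Here GFN2-xTB gave the Wiberg bond orders. The heavy-atom bonds at C9 carry an O7-C9 bond order of 0.34 at the saddle point and a C9-N1 bond order of 0.80. Around H7 the computation finds an O7-H7 bond order of 0.33 and an H7-O5 bond order of 0.50. The carboxylate contributes a C6-O5 bond order of 1.31.

B: How high is the step, and what is its reaction energy?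

A: For the energies, the zero is the starting minimum, with gas-phase electronic energy; at the reactant end the molecules lie together as a single complex. Coordinates and energies were produced by a neural network potential named OrbMol v2. The potential approximates ωB97M-V with def2-TZVPD. The electronic energies were corrected by a small network trained on related steps at the potential's target DFT level. The climb comes out as an activation barrier of 10.0 kcal/mol. Just one starting conformer and arrangement of the partners was followed.

B: And the other side of the step?

A: There the calculation yields an energy of reaction of -17.1 kcal/mol, between the minima at either end, where the products stay together as one complex. Electronic energies hold no zero-point energy, and a hydrogen moves in this step. At the end of this path the pyridine has left the carbon; a shallow tetrahedral adduct on the way is not ruled out at the reference level.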